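The forecaster could see the structures at the two ends of the step, the bonds that change, the level and the medium, and it could see no number from the calculation. The reaction reads `C[C:8]#[C:4][C@H:1](c1cccc(F)c1)[O:5][CH:2]=[CH2:9]>>C[C:8]([CH2:9][CH:2]=[O:5])=[C:4]=[CH:1]c1cccc(F)c1`. The step drawn here, read from left to right, is a propargyl Claisen-type [3,3]-sigmatropic rearrangement to an allene. In the computed transition state, the group on the carbon losing its bond to oxygen is pseudo-axial: seen along the breaking bond, it lies nearer than that carbon's hydrogen to the carbon beyond the oxygen; the pseudo-equatorial arrangement was not computed, so this barrier is that of the pseudo-axial arrangement alone and is not shown to be the reaction's lowest.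

In the reactant, C1 carries one hydrogen, an aryl ring with a fluorine in the meta position, the oxygen O5 and the alkyne carbon C4. The alkyne runs from C4 to C8, and C8 bears a methyl group. O5 is also bonded to the vinyl carbon C2, which is double-bonded to the terminal methylene carbon C9. Neither end of the step carries a formal charge. In the drawn product, C9-C8 is the new bond and O5-C1 is lost. C2-O5 rises to a double bond, which gives an aldehyde group, and C9-C2 drops to a single bond. C1-C4 rises to a double bond, and C4-C8 goes from triple to double, which leaves C4 as the central carbon of an allene. The six atoms O5, C1, C4, C8, C9 and C2 form the ring of the transition state.

From these structures the forecaster reasoned that the aryl ring would conjugate with positive and radical character developing at C1 as O5-C1 loosened. That conjugation should push the breaking of O5-C1 ahead of the making of C9-C8. The forecaster reasoned that a strongly exothermic step would hold the transition state before the midpoint in bond formation, and that the aryl group would advance the bond breaking. It expected a stretched O5-C1 and a C9-C8 that would still be long. The forecaster concluded that these two lengths would read as a central transition state. The forecaster argued that building the allene would cost energy, and that the aryl ring would pull the barrier back down.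

Now the computed route. Along it, the path has a single stage. Its saddle point carries a single imaginary frequency of 369i cm-1. O5-C1 makes up 45% of the stretching of the two forming and breaking bonds in the imaginary mode, and C9-C8 makes up 55% of the stretching of the two forming and breaking bonds in the imaginary mode.

Next come the two bonds drawn as changing. In the intact ether, the bond from C1 to oxygen shows an O5-C1 distance of 1.43 Å at the reactant end of the path, and the saddle point shows an O5-C1 distance of 1.95 Å at the transition state. The forecast of 1.95 Å for O5-C1 was exactly right, which counts as a hit. The new carbon-carbon contact in the optimised saddle point has a C9-C8 distance of 2.44 Å. The forecast of 2.25 Å for C9-C8 was 0.19 Å too short. The finished bond has a C9-C8 distance of 1.52 Å at the product end of the path.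

How far has each bond come? For this question, the charges are IAO charges and the bond orders are of Wiberg's kind, in the IAO basis, at B3LYP-D3(BJ)/def2-SVP. The breaking bond has an O5-C1 bond order of 0.39 at the transition state, and the forming bond has a C9-C8 bond order of 0.22. On the vinyl side of the ring stand a C2-O5 bond order of 1.38 and a C9-C2 bond order of 1.56. On the alkyne side stand a C1-C4 bond order of 1.33 and a C4-C8 bond order of 2.46. O5-C1 has made 57% of its change in bond order, and C9-C8 has made 22% of its change in bond order. On average the two forming and breaking bonds stand at 40% of their change in bond order. The blind forecast that the transition state would be central does not hold: the transition state is early.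

The atoms of the ring also carry charges that can be followed along the path. The oxygen runs from -0.33 e on O5 at the reactant end of the path to -0.43 e on O5 at the transition state. The methylene end of the vinyl group runs from -0.36 e on C9 at the reactant end of the path to -0.32 e on C9 at the transition state. The alkyne carbon that receives the new bond runs from -0.02 e on C8 at the reactant end of the path to 0.02 e on C8 at the transition state.

The energies of the step remain. What follows is electronic energy at ωB97M-V/def2-TZVP on geometries from B3LYP-D3(BJ)/def2-SVP in the gas phase wherever nothing else is named, with each barrier counted from the minimum at the reactant end of the path. The whole step comes with a reaction energy of -22.5 kcal/mol in electronic energy between the minima at the two ends of the path at ωB97M-V/def2-TZVP//B3LYP-D3(BJ)/def2-SVP in the gas phase. The climb to the saddle point comes out as a barrier in electronic energy above the minimum at the reactant end of the path at ωB97M-V/def2-TZVP//B3LYP-D3(BJ)/def2-SVP in the gas phase that comes to 30.3 kcal/mol. The blind forecast of 27.0 kcal/mol for the barrier in electronic energy above the minimum at the reactant end of the path at ωB97M-V/def2-TZVP//B3LYP-D3(BJ)/def2-SVP in the gas phase was 3.3 kcal/mol too low.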